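Which groups touch the reacting atoms? In `[CH:8]1=[CH:3][C@@H:7](Cc2ccccc2)[CH2:5]1` a four-membered ring holds C7, C3, C8 and C5. C7 bears a benzyl group and C5 is a ring methylene, while C3 and C8 share the double bond and carry hydrogen. The C7-C5 bond breaks, C7-C3 rises to a double bond, C8-C5 rises to a double bond, and C3-C8 drops to a single bond. The drawn product is the diene `[CH2:5]=[CH:8]/[CH:3]=[CH:7]\Cc1ccccc1`, with the benzyl group cis across C7-C3. Two things have to be known: what the opening costs and what it returns.

From these structures alone, the forecaster reasoned that this was a thermal conrotatory ring opening. It thought the cis product meant an inward turn of the benzyl group, and it judged that sense the less favoured one. The forecaster argued that the intervening methylene would insulate the benzyl group from the new pi system, so substitution should give the breaking bond little help. It expected a barrier above that of the parent ring because of the inward rotation. The forecaster expected the loss of the four-membered ring and the gain of a conjugated diene to make the step downhill, and it thought the cis geometry would trim that gain slightly.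

What must be fixed before any number is quoted? The level is ωB97M-V/def2-TZVP//B3LYP-D3(BJ)/def2-SVP in the gas phase and the energies are given in electronic energy, unless something else is named; a barrier is counted from the reactant at its lowest located minimum. For this opening the calculation finds a barrier of 41.2 kcal/mol in electronic energy above the reactant at its lowest located minimum at ωB97M-V/def2-TZVP//B3LYP-D3(BJ)/def2-SVP in the gas phase. The blind forecast of 37.0 kcal/mol for the barrier in electronic energy above the reactant at its lowest located minimum at ωB97M-V/def2-TZVP//B3LYP-D3(BJ)/def2-SVP in the gas phase lies 4.2 kcal/mol under the calculated value.

But which energy is meant? With vibrations counted at their zero point, the calculation arrives at a barrier of 39.4 kcal/mol in electronic energy with zero-point energy above the reactant at its lowest located minimum at ωB97M-V/def2-TZVP//B3LYP-D3(BJ)/def2-SVP in the gas phase. Enthalpy brings a barrier of 39.4 kcal/mol in enthalpy above the reactant at its lowest located minimum at ωB97M-V/def2-TZVP//B3LYP-D3(BJ)/def2-SVP in the gas phase. Free energy comes next, with a barrier of 39.4 kcal/mol in free energy (harmonic, 1 atm) above the reactant at its lowest located minimum at ωB97M-V/def2-TZVP//B3LYP-D3(BJ)/def2-SVP in the gas phase. The other standard state gives a barrier of 39.4 kcal/mol in free energy (harmonic, 1 M) above the reactant at its lowest located minimum at ωB97M-V/def2-TZVP//B3LYP-D3(BJ)/def2-SVP in the gas phase.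

Are the soft vibrations trustworthy as oscillators? The treatment of low modes after Grimme places each vibration's entropy between that of a harmonic oscillator and that of a free rotor, the softer the vibration the closer to the rotor, while zero-point energy and enthalpy stay harmonic. That treatment yields a barrier of 39.4 kcal/mol in free energy (low modes after Grimme, 1 atm) above the reactant at its lowest located minimum at ωB97M-V/def2-TZVP//B3LYP-D3(BJ)/def2-SVP in the gas phase. Changing the standard state yields a barrier of 39.4 kcal/mol in free energy (low modes after Grimme, 1 M) above the reactant at its lowest located minimum at ωB97M-V/def2-TZVP//B3LYP-D3(BJ)/def2-SVP in the gas phase.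

Where does the count begin? The path has a minimum at its reactant end, and the calculation also holds a barrier of 41.2 kcal/mol in electronic energy above the minimum at the reactant end of the path at ωB97M-V/def2-TZVP//B3LYP-D3(BJ)/def2-SVP in the gas phase.

What remains is the return on the whole step, and here the computed structures give a reaction energy of -8.3 kcal/mol in electronic energy between the separate, relaxed molecules of the two sides at ωB97M-V/def2-TZVP//B3LYP-D3(BJ)/def2-SVP in the gas phase. The blind forecast of -10.0 kcal/mol for the reaction energy in electronic energy between the separate, relaxed molecules of the two sides at ωB97M-V/def2-TZVP//B3LYP-D3(BJ)/def2-SVP in the gas phase lies 1.7 kcal/mol under the calculated value and counts as a hit.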